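`C[N:4]([SiH3:7])[C:5](c1cc(F)cc(F)c1)=[O:1]`

Si7-O1 forms and Si7-N4 breaks in the reaction `C[N:4]([SiH3:7])[C:5](c1cc(F)cc(F)c1)=[O:1]>>C/[N:4]=[C:5](\c1cc(F)cc(F)c1)[O:1][SiH3:7]`. As drawn, from left to right, this step is a 1,3-shift of a silyl group from nitrogen to oxygen. The reactant is a tertiary amide of a difluorobenzoic acid. Its nitrogen, N4, bears three groups: a methyl group, the silyl group through Si7, and the acyl carbon C5. C5 carries a double bond to O1 and, as its third substituent, a phenyl ring with fluorine atoms at both meta positions. O1 is bonded to C5 alone, and Si7 carries three hydrogen atoms besides N4. No atom in the drawing has a formal charge. Reactant and product contain the same atoms, and no second molecule takes part. One bond forms and one breaks. Si7-N4 breaks, which takes the silyl group off nitrogen, and Si7-O1 forms, the new bond at oxygen. N4 and O1 are both bonded to C5, so the old and new partners of silicon stand one atom apart. In the same step, N4-C5 rises to a double bond and C5-O1 drops to a single bond. The product is a silyl imidate: O1 now bears Si7 as well as C5, and N4 now bears the methyl group and a double bond to C5, which keeps the aryl ring. The methyl group, the hydrogen atoms on silicon and the fluorine atoms lie outside the bonds that change. Both barriers are electronic energies in the gas phase, counted from the reactant at its lowest located minimum, on geometries from B3LYP-D3(BJ)/def2-SVP. 11.5 kcal/mol at M06-2X/def2-TZVP, 10.6 kcal/mol at ωB97M-V/def2-TZVP: this step's barrier moves by -0.9 kcal/mol between the two. The 137 steps of its class computed alike show -1.3 kcal/mol in the median for that change, eight of ten between -1.7 kcal/mol and -0.6 kcal/mol: this step lies inside that span. In eight of ten or more of these steps the class's median, added to the barrier at M06-2X/def2-TZVP, gave the barrier at ωB97M-V/def2-TZVP to within 0.7 kcal/mol: on a next step of the class computed alike allow for that much. On this step itself 11.5 kcal/mol with the median added gives 10.2 kcal/mol, 0.4 kcal/mol from the 10.6 kcal/mol at ωB97M-V/def2-TZVP: within that allowance; without the median added the miss is 0.9 kcal/mol; this step is itself among the 137 steps counted.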